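Begin at the reactant end of the path, before any bond has started to change, with the reaction as drawn: `CCc1ccc(/[N:6]=[CH:9]/[C:1](C)=[N+:3]=[N-:5])cc1>>CCc1ccc(-[n:6]2[cH:9][c:1](C)[n:3][n:5]2)cc1`.

As drawn, from left to right, this step is a ring closure of an alpha-diazoimine to a 1,2,3-triazole.

What is the molecule at this end? It is a single open-chain molecule, `CCc1ccc(/[N:6]=[CH:9]/[C:1](C)=[N+:3]=[N-:5])cc1`, and its reacting part is a run of five atoms: N6, C9, C1, N3, N5. N6 and C9 make up the imine and are joined by a double bond. C1, N3 and N5 make up the diazo group, with a formal positive charge on N3 and a formal negative charge on N5. A single bond, C9-C1, links the imine to the diazo group. The two ends of the run, N6 and N5, share no bond at this point.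

What sits on these five atoms? N6 carries a benzene ring, and that ring has an ethyl group para to N6. C9 carries one hydrogen. C1 carries a methyl group. N3 and N5 carry no substituent: N5 is the terminal atom of the diazo group, and N3 is bonded to C1 and N5 alone. Of the five atoms, then, two bear a carbon substituent: N6 and C1.

What stands at the other end of the path? The product is `CCc1ccc(-[n:6]2[cH:9][c:1](C)[n:3][n:5]2)cc1`, a triazole with no formal charges. Its ring is five-membered and is made of three nitrogens and two carbons. Both sides of the reaction hold the same atoms, and each group stays on its atom: the ethylphenyl group on N6, the hydrogen on C9, the methyl group on C1.

Which bonds change between these two structures? One bond forms: N6-N5 joins the two ends of the run and closes the ring. Now write the product with alternating single and double bonds. N6-C9 drops to a single bond. C9-C1 rises to a double bond. C1-N3 drops to a single bond. N3-N5 is drawn double on both sides. No bond is drawn as breaking.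

How far along the path does the saddle point lie, measured by the forming bond N6-N5?

A bond's progress is the share made of its change in Wiberg bond order from end to end of the path; the energies, electronic, in the gas phase, at B3LYP-D3(BJ)/def2-SVP, count from the minimum at the reactant end of the path. This step's barrier is 6.6 kcal/mol and its reaction energy -21.5 kcal/mol. The saddle point has N6-N5 at 2.31 Å (bond order 0.29). There the forming bond has come 19% of its way; in its class, 54 steps computed alike, the median is 20% and eight of ten lie between 16% and 23%: this step lies inside that span. Of these steps the half with a reaction energy of -22.4 kcal/mol or under has its saddle points at a median of 19%, the other half at 21%: in this class the bonds have come less far at the saddle points of the more downhill steps; this step is of the less downhill half. Three classes computed alike, in the order of their median reaction energies, each with that median and with the median of how far the bonds have come at its saddle points: a Diels-Alder reaction with an alkyne as the dienophile, 78 steps: -54.9 kcal/mol, 29%; this step's class, 54 steps: -22.4 kcal/mol, 20%; a [2+2] cycloreversion of a beta-lactone to a ketene and a carbonyl compound, 143 steps: +25.4 kcal/mol, 62%.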